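Which bonds have to be made and which broken in `CCO[C:9]#[CH:1].C[BH:8]C>>CCO[C:9](=[CH2:1])[B:8](C)C`? Two have to be made, C9-B8 and C1-H8, and one has to be broken, B8-H8. The step drawn here, read from left to right, is a hydroboration of an alkyne by a free monomeric borane, boron and hydrogen adding to one side over four centres. What are the molecules? On the left stands ethoxyethyne, `[CH:1]#[C:9]OCC`, a terminal alkyne whose two carbons, C9 and C1, are joined by a triple bond: C9 bears the ethoxy oxygen, and C1 bears one hydrogen. Beside it stands dimethylborane, `C[BH:8]C`, with B8 bearing two methyl groups and H8. And on the right? One molecule, `[CH2:1]=[C:9](OCC)[B:8](C)C`, an alkene. You find C9 bonded to the ethoxy oxygen, to B8 and, by a double bond, to C1. C1 is a methylene end, with the former H8 as its second hydrogen. Each reaction energy is taken between the separate, relaxed molecules of the two sides; both levels are run on one set of geometries, from B3LYP-D3(BJ)/def2-SVP; all energies are electronic energies in the gas phase. This step's reaction energy is -58.8 kcal/mol at M06-2X/def2-TZVP and -61.0 kcal/mol at ωB97M-V/def2-TZVP: the reaction energy shifts by -2.2 kcal/mol. Within the class, over 104 counted steps, the median shift is -1.9 kcal/mol and eight of ten fall between -2.3 kcal/mol and -1.4 kcal/mol; among those counted, this step lies inside that span. As to a further step of the class, take 1.9 kcal/mol off its reaction energy at M06-2X/def2-TZVP to estimate the one at ωB97M-V/def2-TZVP, allowing 0.5 kcal/mol (how far that span reaches from its median); that margin is on the change of level alone. On this step: -58.8 kcal/mol less 1.9 kcal/mol gives -60.7 kcal/mol, against -61.0 kcal/mol at ωB97M-V/def2-TZVP; the difference, 0.3 kcal/mol, is inside the margin.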